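In `CC(=O)c1ccc([C:6]([CH2:3][O:2][CH:9]=[CH2:5])=[CH2:7])cc1>>CC(=O)c1ccc([C:6](=[CH2:3])[CH2:7][CH2:5][CH:9]=[O:2])cc1` the bonds to make and break are these: C5-C7 forms and O2-C3 breaks. As drawn, from left to right, this step is a Claisen-type [3,3]-sigmatropic rearrangement of an allyl vinyl or allyl aryl ether, sulfide or amine. Read the starting material the way you read any substrate before planning a reaction. O2 carries two carbon arms. One is the vinyl group, with C9 on oxygen and C5 as its methylene end. The other arm runs through C3 to C6, which bears the aryl ring with its acetyl group and also the methylene end C7. So C5 and C7 are the two end carbons that have to meet. O2 stays on C9, where C9-O2 rises to a double bond and gives the aldehyde of the product, while C5-C9 drops to a single bond. On the other side, C3-C6 rises to a double bond and C6-C7 drops to a single bond, so the alkene next to the aryl ring ends up at C3. At the saddle point the reacting atoms form a ring of six atoms, in a boat shape.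

That saddle point and the minima on both sides were optimised at B3LYP-D3(BJ)/def2-SVP, and every other level here is a single point on those geometries. How high is the barrier, how much energy does the step release, and how far do those numbers differ from level to level?

The level is B3LYP-D3(BJ)/def2-SVP in the gas phase, the energies are given in electronic energy and a barrier is counted from the reactant at its lowest located minimum, unless something else is named. To get across, the molecule faces a barrier of 30.7 kcal/mol above the reactant at its lowest located minimum, in electronic energy at B3LYP-D3(BJ)/def2-SVP in the gas phase. From start to finish the calculation has a reaction energy that comes to -16.2 kcal/mol between the reactant and the product, each at its lowest located minimum, in electronic energy at B3LYP-D3(BJ)/def2-SVP in the gas phase.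

The level that leaves out the dispersion term is B3LYP/def2-SVP. For the saddle point it has a barrier of 32.8 kcal/mol above the reactant at its lowest located minimum, in electronic energy at B3LYP/def2-SVP//B3LYP-D3(BJ)/def2-SVP in the gas phase. For the whole step it has a reaction energy that comes to -15.9 kcal/mol between the reactant and the product, each at its lowest located minimum, in electronic energy at B3LYP/def2-SVP//B3LYP-D3(BJ)/def2-SVP in the gas phase. At B3LYP-D3(BJ)/def2-SVP, in electronic energy, the D3(BJ) dispersion term lowers the barrier, counted from the reactant at its lowest located minimum, by 2.1 kcal/mol.

Another functional on the same basis set is PBE0-D3(BJ)/def2-SVP. The step here faces a barrier of 33.3 kcal/mol above the reactant at its lowest located minimum, in electronic energy at PBE0-D3(BJ)/def2-SVP//B3LYP-D3(BJ)/def2-SVP in the gas phase. From start to finish there is a reaction energy that comes to -17.4 kcal/mol between the reactant and the product, each at its lowest located minimum, in electronic energy at PBE0-D3(BJ)/def2-SVP//B3LYP-D3(BJ)/def2-SVP in the gas phase. Going from B3LYP-D3(BJ)/def2-SVP to PBE0-D3(BJ)/def2-SVP//B3LYP-D3(BJ)/def2-SVP, in electronic energy in the gas phase, raises the barrier, counted from the reactant at its lowest located minimum, by 2.6 kcal/mol.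

One further functional on that basis set is ωB97X-D/def2-SVP. Its numbers are a barrier of 37.4 kcal/mol above the reactant at its lowest located minimum, in electronic energy at ωB97X-D/def2-SVP//B3LYP-D3(BJ)/def2-SVP in the gas phase and, for the whole step, a reaction energy that comes to -18.1 kcal/mol between the reactant and the product, each at its lowest located minimum, in electronic energy at ωB97X-D/def2-SVP//B3LYP-D3(BJ)/def2-SVP in the gas phase. Going from B3LYP-D3(BJ)/def2-SVP to ωB97X-D/def2-SVP//B3LYP-D3(BJ)/def2-SVP, in electronic energy in the gas phase, raises the barrier, counted from the reactant at its lowest located minimum, by 6.7 kcal/mol.

The remaining level changes functional and basis set at once: ωB97M-V/def2-TZVP. The saddle point now stands at a barrier of 35.6 kcal/mol above the reactant at its lowest located minimum, in electronic energy at ωB97M-V/def2-TZVP//B3LYP-D3(BJ)/def2-SVP in the gas phase. The whole step comes out with a reaction energy that comes to -17.4 kcal/mol between the reactant and the product, each at its lowest located minimum, in electronic energy at ωB97M-V/def2-TZVP//B3LYP-D3(BJ)/def2-SVP in the gas phase. Going from B3LYP-D3(BJ)/def2-SVP to ωB97M-V/def2-TZVP//B3LYP-D3(BJ)/def2-SVP, in electronic energy in the gas phase, raises the barrier, counted from the reactant at its lowest located minimum, by 4.9 kcal/mol.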